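Student: How high is the barrier when `C=CN(N)NC=O` rearranges to `[H]/N=N/NC(O)C=C`, and what does the saddle point look like?

Tutor: Let us begin with what a forecaster thought who saw only the two drawings. The forecaster pictured a single cyclic motion in which a carbon group and a hydrogen migrate in the same step. It reasoned that the carbon shift would be geometrically awkward, since the vinyl carbon should have to reach across the intervening nitrogen to the formyl carbon. The forecaster thought that the bond from the vinyl group to nitrogen would be fairly strong. It expected help from the amino hydrogen and the carbonyl oxygen, and it expected the new nitrogen-nitrogen double bond to be a driving force. The forecaster concluded that giving up the carbonyl pi bond and the carbon-nitrogen bond in one motion should put the barrier well above those of ordinary hydrogen transfers. The forecaster judged the carbon migration to be the hard part, so it expected a late transition state. The hydrogen should by then be mostly handed over, with its bond to nitrogen stretched well past equilibrium and its bond to oxygen almost made.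

Now read the labelled reaction yourself: `C=[CH:9][N:2](N[CH:6]=[O:3])[NH2:5]>>[H]/[N:5]=[N:2]/N[CH:6]([OH:3])[CH:9]=C`. The vinyl carbon C9 sits on N2, which also carries the amino nitrogen N5 with H5. A further nitrogen links N2 to the formyl carbon C6, and C6 carries O3. Two bonds form and two break: C6-C9 forms, O3-H5 forms, N2-C9 breaks and N5-H5 breaks. In the drawings N2-N5 rises to a double bond and C6-O3 drops to a single bond. The reacting atoms form a ring of six atoms at the transition state.

Take the carbon shift to start with. In the optimised geometries we find N2-C9 measuring 1.40 Å at the reactant end of the path and then N2-C9 measuring 1.97 Å at the transition state. The bond that replaces it appears as C6-C9 measuring 1.84 Å, on its way to C6-C9 measuring 1.51 Å at the product end of the path.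

Next, the hydrogen. Its old bond starts as N5-H5 measuring 1.02 Å at the reactant end of the path and the saddle point has N5-H5 measuring 1.07 Å at the transition state. On that distance, the forecast of 1.35 Å for N5-H5 came out 0.28 Å too long. Toward the oxygen the computed structure shows O3-H5 measuring 1.65 Å, against O3-H5 measuring 0.97 Å at the product end of the path. The blind forecast of 1.15 Å for O3-H5 at the transition state came out 0.50 Å too short.

Lengths are one measure of progress, and bond orders are another. A word on definitions: the bond orders are of Wiberg's kind, in the IAO basis and the charges are IAO charges, at B3LYP-D3(BJ)/def2-SVP. For the carbon pair, N2-C9 has made 60% of its change in bond order at the transition state and C6-C9 has made 57% of its change in bond order. For the hydrogen pair, N5-H5 has made 18% of its change in bond order and O3-H5 has made 17% of its change in bond order. Over the whole set, on average the four forming and breaking bonds stand at 38% of their change in bond order. As to where the saddle point lies on the path, the blind forecast that the transition state would be late does not hold: the saddle point is early.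

The motion across the saddle point is a single imaginary frequency of 644i cm-1. Within that mode, C6-C9 makes up 38% of the stretching of the four forming and breaking bonds in the imaginary mode, while N5-H5 makes up 4% of the stretching of the four forming and breaking bonds in the imaginary mode.

That leaves your question about the height. The convention comes before any energy: barriers are counted from the minimum at the reactant end of the path; unless something else is named they are given in electronic energy, in the gas phase, at ωB97M-V/def2-TZVP//B3LYP-D3(BJ)/def2-SVP. The two ends of the path are separated by a 4.3 kcal/mol reaction energy in electronic energy between the minima at the two ends of the path at ωB97M-V/def2-TZVP//B3LYP-D3(BJ)/def2-SVP in the gas phase. For the climb itself the calculation finds an 84.5 kcal/mol barrier in electronic energy above the minimum at the reactant end of the path at ωB97M-V/def2-TZVP//B3LYP-D3(BJ)/def2-SVP in the gas phase. Set against this value, the blind forecast of 46.0 kcal/mol for the barrier in electronic energy above the minimum at the reactant end of the path at ωB97M-V/def2-TZVP//B3LYP-D3(BJ)/def2-SVP in the gas phase came out 38.5 kcal/mol too low.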